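We begin with the bonds that form and break, and we put the whole step on the board first: `[CoH:5]<-1(<-[P:6](c2ccccc2)(c2ccccc2)c2ccccc2)(<-[C-]#[O+])(<-[C-:1]#[O+])<-[CH:4]([C@@]2([C@H](CC3[C@H](NC(C=3C)=O)C2)C(=C)C(=O)OC)C)=[CH2:3]1>>[Co:5](<-[C-]#[O+])(<-[P:6](c1ccccc1)(c1ccccc1)c1ccccc1)(<-[C-:1]#[O+])[CH2:3][CH2:4][C@]1(C)[C@@H](C(C(OC)=O)=C)CC2=C(C)C(N[C@@H]2C1)=O`. C4-H5 forms while Co5-H5 and Co5-C4 turn into an agostic contact. What happens here is a hydride shift from cobalt to the inner carbon of a bound alkene. An arrow shows a ligand atom that lends electrons to the metal, and neighbouring carbons with arrows are held side-on as one unit. In the starting form, cobalt holds H5 directly, and C3 and C4 make up the alkene on the metal. In the starting complex Co5 carries triphenylphosphine and two carbon monoxide ligands. C3 is the terminal carbon of that alkene, while C4 carries a quaternary ring carbon that also bears a methyl group. This carbon belongs to a six-membered ring fused to a five-membered lactam, and the lactam has a methyl group on its own ring alkene. The ring carbon bonded to the quaternary centre bears a side chain with a terminal alkene and a methyl ester. In the final form, C3 is a methylene bonded to Co5, C4 carries the former H5, and the ligands remain on the metal. Our eye therefore stays on H5, the atom that travels, and on C3 and C4, which turn from alkene carbons into alkyl carbons. The origin of both geometries and energies is OrbMol v2, a neural network potential; OrbMol v2 was fitted to ωB97M-V/def2-TZVPD; a small network trained at this level on similar steps corrected energies and geometries alike. The drawing leaves several matters open, and we write them down as questions. Where on the metal does the phosphine stand? At the start P6 stands beside H5 on Co5. How does the alkene sit against the Co5-H5 bond at the outset? The alkene starts turned across the bond from Co5 to H5 and must line up on the way. Which arrangement of the ligands do we follow? One arrangement of the ligands was computed. Which spin state do we take? All three points were computed with paired spins, as a singlet. Does the metal keep any hold on H5 and C4 once the hydrogen has moved? The drawing omits it, but at the end H5 and C4 are still held by Co5, an agostic contact. Now we walk through the geometry. How far has H5 travelled at the saddle point? C4-H5 is 1.62 Å at the saddle and 1.18 Å after the step. At the saddle point Co5-H5 stands at 1.48 Å; it is 1.47 Å before the step and 1.70 Å after the step. What happens to the contact between the metal and the inner carbon? Co5-C4 is 2.08 Å before the step, 2.10 Å at the transition state and 2.19 Å after the step. What becomes of the alkene itself? C4-C3 goes from 1.40 Å through 1.41 Å in the transition state to 1.49 Å. What of the carbon that stays on cobalt? At the saddle point Co5-C3 is 2.03 Å, after the step 1.96 Å, and the angle C3-Co5-H5 measures 83° at the saddle. How do the ligands respond? At the transition state Co5-P6 is 2.21 Å; it is 2.17 Å before the step and 2.23 Å after the step. Co5-C1 reads 1.77 Å in the transition structure, against 1.80 Å before the step and 1.75 Å after the step. We come to the energies at the end. Gas-phase electronic energy is meant, measured from the starting form. The path up to the saddle point has an activation barrier of 8.3 kcal/mol. The path was traced from a single initial conformer. Counted from the start, the final form is 1.2 kcal/mol higher. The electronic energies contain no zero-point energy, and a hydrogen moves in this step. Which carbon ends on cobalt was set by the drawing and not found by the calculation.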